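The step under discussion is `O=C(C(F)(F)F)[C:5](CCC/[CH:1]=[CH:4]/[CH:6]=[CH2:2])=[CH2:9]>>O=C(C(F)(F)F)[C@:5]12CCC[C@@H:1]1[CH:4]=[CH:6][CH2:2][CH2:9]2`. The step drawn here, read from left to right, is an intramolecular Diels-Alder reaction.

Two bonds have to be made, C2-C9 and C1-C5, and neither has a counterpart in the reactant. Nothing has to be broken outright; the other changes are changes of bond order. C5-C9, C1-C4 and C2-C6 each drop to a single bond, and C4-C6 rises to a double bond.

The reactant is one open chain that holds both reacting units. The diene runs over four carbons, C1, C4, C6 and C2, with double bonds drawn between C1 and C4 and between C6 and C2, and the C1-C4 double bond is drawn trans. C2 is a methylene end. C4 and C6 each bear one hydrogen, and C1 bears one hydrogen and the tether. The dienophile is the double bond between C5 and C9. C9 is a methylene end, whereas C5 bears the tether and a trifluoroacetyl group, a ketone carbonyl whose carbon also holds a trifluoromethyl group. The tether is three methylene units long and joins C5 to C1, the two atoms that become bonded. The trifluoroacetyl group takes no part in the bond changes as drawn.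

New in the product is a six-membered ring of C1, C4, C6, C2, C9 and C5, with its one double bond at C4-C6, fused at the new C1-C5 bond to a five-membered ring completed by the tether. C5 is now a quaternary carbon carrying the trifluoroacetyl group at the ring fusion, C1 holds its hydrogen there, and both are drawn as defined stereocentres.

Electronic energies in the gas phase, barriers from the reactant at its lowest located minimum; both levels on geometries from B3LYP-D3(BJ)/def2-SVP. +4.4 kcal/mol: by so much this step's barrier moves from B3LYP-D3(BJ)/def2-SVP, 20.5 kcal/mol, to ωB97M-V/def2-TZVP, 24.9 kcal/mol. The class's own record, 329 steps computed alike: a median move of +5.0 kcal/mol, eight of ten from +4.1 kcal/mol to +6.1 kcal/mol: this step lies inside that span. A next step of this class computed alike: its barrier at B3LYP-D3(BJ)/def2-SVP plus the class's median, give or take 1.1 kcal/mol, is what to expect at ωB97M-V/def2-TZVP: it held in eight of ten or more of these steps. For this step too the sum came within the allowance: 25.5 kcal/mol, 0.6 kcal/mol from its barrier at ωB97M-V/def2-TZVP.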